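The forecaster could see the two drawn structures, the list of bonds that change, the level of theory and the medium; it could see no number of the calculation. The reaction is `C[N:9](C[N:1]=[O:5])[CH2:6]N>>C[N:9]1C[N:1]1[O:5][CH2:6]N`. The reactant `C[N:9]([CH2:6]N)C[N:1]=[O:5]` is an open chain. N9 carries a methyl group, a methylene group that bears the nitroso unit N1-O5, and the aminomethyl carbon C6. In the product `C[N:9]1C[N:1]1[O:5][CH2:6]N` a ring of three atoms holds N9, the bridging methylene carbon and N1. The N9-N1 bond forms, the C6-O5 bond forms, and the C6-N9 bond breaks. The N1-O5 bond, drawn double in the reactant, drops to a single bond. The aminomethyl group thus stands on nitrogen in the reactant and on oxygen in the product.

The forecaster pictured a push and pull of electrons within one step. It reasoned that the lone pair on N9 would attack N1, that electron density would then be sent onto O5, and that O5 would capture C6 as C6-N9 is released. The forecaster argued that the amino group on C6 could stabilise positive charge building on that carbon, and it thought this help would keep the cost within bounds. The forecaster held that the small ring with oxygen on N1 should place the product above the reactant, and it expected the barrier to reflect that cost. For the geometry, the forecaster expected C6-N9 to be stretched beyond a normal single bond and N9-N1 to be only partly formed. The forecaster judged that bond making and bond breaking would stand at like stages, and it guessed a central transition state on that ground.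

The geometry of the saddle point comes before the energies. The calculation gives lengths of 1.60 Å for N9-N1 and 2.39 Å for C6-O5 and 2.55 Å for C6-N9 at the transition state. The four reacting atoms N9, N1, O5 and C6 form a ring there. For what comes next, by bond order is meant the Wiberg bond order in the IAO basis, by charge the IAO charge, at B3LYP-D3(BJ)/def2-SVP on the data set's geometries. The calculation gives a bond order of 0.78 for N9-N1 at the transition state and a bond order of 0.18 for C6-N9, beside a bond order of 0.25 for C6-O5. On how far each bond has come: N9-N1 has made 80% of its change in bond order, and C6-N9 has made 83% of its change in bond order. For the new bond to oxygen, C6-O5 has made 27% of its change in bond order. Against the forecaster's guess of like stages, the making of C6-O5 thus lags behind the breaking of C6-N9, though N9-N1 keeps pace. The calculation also gives a synchronicity of 0.71 at the transition state. The charges it finds are -0.59 e on O5 at the transition state and -0.02 e on C6.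

On the energies, what follows is electronic energy at B3LYP-D3/TZVP in the gas phase wherever nothing else is named, with each barrier counted from the reactant as the data set optimised it on its own. The energies are the RGD1 data set's own, at B3LYP-D3/TZVP; the set assigned the saddle point to this reaction with a trained classifier and reports no path followed from it at a DFT level; bond orders and charges are ours, at B3LYP-D3(BJ)/def2-SVP on the data set's geometries. For the forward step the calculation gives a 67.9 kcal/mol barrier in electronic energy at B3LYP-D3/TZVP in the gas phase (above the reactant as the data set optimised it on its own). The balance between the two sides is a reaction energy of 17.7 kcal/mol in electronic energy at B3LYP-D3/TZVP in the gas phase (between the molecules of the two sides, each as the data set optimised it on its own). For the back reaction the calculation gives a reverse barrier of 50.2 kcal/mol in electronic energy at B3LYP-D3/TZVP in the gas phase (above the product as the data set optimised it on its own).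

The verdicts go guess by guess. On the height: the blind forecast of 41.0 kcal/mol for the barrier in electronic energy at B3LYP-D3/TZVP in the gas phase (above the reactant as the data set optimised it on its own) came out 26.9 kcal/mol too low. On the ring-closing bond: the blind forecast of 1.90 Å for N9-N1 at the transition state came out 0.30 Å too long. On the breaking bond: the forecast of 2.10 Å for C6-N9 came out 0.45 Å too short. On the look of the saddle point: the blind forecast that the transition state would be central does not hold: this is a late transition state.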